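Which bonds have to be made and which broken in `C[Si](C)(C)[c:1]1[cH:9][cH:3]oc(=O)[cH:6]1.Br[C:2]#[CH:7]>>C[Si](C)(C)[C:1]1=[CH:9][C@H:3]2OC(=O)[C@@H:6]1[C:2](Br)=[CH:7]2`?

As drawn, from left to right, this step is a Diels-Alder reaction of a 2-pyrone with an alkyne.

Two bonds have to be made, C6-C2 and C3-C7. No bond has to be broken outright, and no atom leaves either molecule. Four bonds change order. C1-C9 rises to a double bond. C6-C1 drops to a single bond, and C9-C3 drops to a single bond. C2-C7 drops to a double bond.

Now the molecules. The pyrone `C[Si](C)(C)[c:1]1[cH:9][cH:3]oc(=O)[cH:6]1` is a six-membered ring of five carbons and one oxygen. Going round it from C1, the atoms are C1, C9, C3, the ring oxygen, the carbonyl carbon and C6. C1 carries the trimethylsilyl group. C9, C3 and C6 each carry one hydrogen. C3 is bonded to the ring oxygen, and C6 is bonded to the carbonyl carbon. These two atoms, which take up the new bonds, sit at opposite positions of the ring.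

The alkyne `Br[C:2]#[CH:7]` has two carbons. C2 carries the bromine atom and C7 carries the hydrogen. The bromine-bearing carbon therefore bonds to C6, and the hydrogen-bearing carbon bonds to C3.

What is new in the product `C[Si](C)(C)[C:1]1=[CH:9][C@H:3]2OC(=O)[C@@H:6]1[C:2](Br)=[CH:7]2` is a six-membered ring of carbons, C1, C9, C3, C7, C2 and C6, with the ring oxygen and the carbonyl carbon now forming a bridge between C3 and C6. C3 and C6 each now bear four single bonds, one of them to hydrogen.

Electronic energies in the gas phase, barriers from the separated molecules; both levels on geometries from B3LYP-D3(BJ)/def2-SVP.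

The barrier of this step: 23.1 kcal/mol at M06-2X/def2-TZVP; 22.2 kcal/mol at ωB97M-V/def2-TZVP; the move, -0.9 kcal/mol.

The 163 steps of its class computed alike show -0.5 kcal/mol in the median for that change, eight of ten between -1.0 kcal/mol and -0.1 kcal/mol: this step lies inside that span.

The class's median move, -0.5 kcal/mol, is small: what counts on a next step of this class computed alike is the allowance: the barrier at M06-2X/def2-TZVP with the median added came within 0.5 kcal/mol of the barrier at ωB97M-V/def2-TZVP in eight of ten or more of these steps.

On this step itself 23.1 kcal/mol with the median added gives 22.6 kcal/mol, 0.4 kcal/mol from the 22.2 kcal/mol at ωB97M-V/def2-TZVP: within that allowance; with nothing added the two barriers lie 0.9 kcal/mol apart; this step is itself among the 163 steps counted.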